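On the left of the drawing stand two molecules. In the boron enolate `C[B:3](C)[O:8][CH:1]=[CH2:4]`, boron B3 carries two methyl groups and is bonded to oxygen O8, and O8 sits on C1, one end of a carbon-carbon double bond whose other end, C4, is a methylene end. In the aldehyde `N#Cc1cccc([CH:2]=[O:6])c1`, the carbonyl carbon C2 is attached directly to a benzene ring, and that ring has a cyano group meta to C2; the carbonyl oxygen is O6. On the right stands one molecule, `C[B:3](C)[O:6][C@H:2](c1cccc(C#N)c1)[CH2:4][CH:1]=[O:8]`. As drawn, from left to right, this step is an aldol addition of a boron enolate to an aldehyde over a ring of six in which boron passes from the enolate's oxygen to the aldehyde's. Two bonds are new on the product side: C4-C2, which joins the methylene end of the enolate to the aldehyde carbon, and B3-O6, which puts boron on the former aldehyde oxygen. One bond is gone: O8-B3. C1-O8 rises to a double bond, and C1 is now an aldehyde carbon. C4-C1 drops to a single bond, and O6-C2 drops to a single bond as well. The former methylene end C4 now links C2 to C1 as a methylene group. C2 is a stereocentre in the product, drawn with one configuration; neither starting molecule has a stereocentre. Everything here is at B3LYP-D3(BJ)/def2-SVP in the gas phase, the geometries and harmonic frequencies too; throughout this class two molecules become one; each reaction energy is the difference between the separate, relaxed molecules of the two sides: what the product side has, less what the reactant side has. The correction of this step is +2.7 kcal/mol: its reaction energy is -25.2 kcal/mol in electronic energy and -22.5 kcal/mol with zero-point energy. Joining two molecules into one turns part of their free motion into vibrations; each vibration holds zero-point energy even at absolute zero, and the product side carries more of that energy: the surplus is the correction. For the 30,156 computed steps of whatever class in which two molecules become one, the largest with 28 non-hydrogen atoms, the corrections have +4.5 kcal/mol as their median, and four in five of them lie from +3.4 kcal/mol to +5.6 kcal/mol; a step of an unknown class can go by the rule by the count of molecules: add 4.5 kcal/mol to its electronic reaction energy, with a margin of 1.1 kcal/mol. That count is mostly of cycloadditions, though, and a whole class of any kind can lie outside its margin. In this class by itself 70 steps are counted: a median correction of +4.2 kcal/mol, with four in five from +3.3 kcal/mol to +4.8 kcal/mol; this step's own correction lies under that range. The reaction energy with zero-point energy of a further step of this class is estimated as its electronic reaction energy plus 4.2 kcal/mol, the margin being 0.9 kcal/mol, and at least four in five of the counted corrections lie that near the median; neither margin says how accurate a reaction energy is at this level: each measures the spread of the correction. For this step the count of molecules alone leads to -20.7 kcal/mol, the calculation to -22.5 kcal/mol: a gap of 1.8 kcal/mol, outside the count's margin of 1.1 kcal/mol. By the class's median, -25.2 kcal/mol plus 4.2 kcal/mol, the estimate for this step is -21.0 kcal/mol: a gap of 1.5 kcal/mol to the computed -22.5 kcal/mol, outside the class's margin of 0.9 kcal/mol; here the class's rule comes nearer.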